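`CO[c:8]1o[cH:3][cH:4][cH:6]1.O=C[C:9](F)=[CH2:1]`

Two carbon-carbon bonds have to be made in this step: C8-C1 forms and C3-C9 forms. No bond of either molecule is broken outright. The partners are the furan `CO[c:8]1[cH:6][cH:4][cH:3]o1`, which carries a methoxy group on C8, and the alkene `[CH2:1]=[C:9](F)C=O`, whose C9 bears both a fluorine atom and a formyl group while C1 is a plain methylene end. In labelled form the step is `CO[c:8]1o[cH:3][cH:4][cH:6]1.O=C[C:9](F)=[CH2:1]>>CO[C@@:8]12O[C@@H:3]([CH:4]=[CH:6]1)[C@:9](F)(C=O)[CH2:1]2`.

The drawn structures show how the remaining bonds adjust. Within the furan, C8-C6 drops to a single bond and C4-C3 drops to a single bond, while C6-C4 rises to a double bond. In the alkene, C1-C9 drops to a single bond. The product `CO[C@:8]12[CH:6]=[CH:4][C@H:3](O1)[C@:9](F)(C=O)[CH2:1]2` is a bicycle bridged by the ring oxygen, with the methoxy group at the bridgehead C8 and the fluorine and formyl groups on the quaternary carbon C9.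

At the saddle point the reacting atoms form a ring of six atoms; the approach is exo and the alkene partner is s-cis. The saddle point and the minima on both sides of it were optimised at B3LYP-D3(BJ)/def2-SVP in the gas phase, and every other level discussed below is a single point on those structures.

What this case can show is limited and specific. How high is the barrier at the level of the geometries? What does each of the other levels give for the same saddle point? By how much does each differ from the geometry's own level, and what belongs to the dispersion term?

A convention is needed for the energies: unless something else is named, an energy here is an electronic energy at B3LYP-D3(BJ)/def2-SVP in the gas phase, and a barrier is counted from the separated molecules. On the question of height, the barrier in electronic energy above the separated molecules in the gas phase, always with the saddle point and the minima on both sides as optimised at B3LYP-D3(BJ)/def2-SVP, comes to 12.4 kcal/mol at B3LYP-D3(BJ)/def2-SVP, 20.9 kcal/mol at B3LYP/def2-SVP, 14.3 kcal/mol at M06-2X/6-311+G(d,p) and 13.1 kcal/mol at M06-2X/6-31G(d).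

The reaction energies are a separate matter. For the geometry's own level the calculation finds a reaction energy in electronic energy between the separate, relaxed molecules of the two sides at B3LYP-D3(BJ)/def2-SVP in the gas phase that comes to -12.1 kcal/mol. The uncorrected counterpart has a reaction energy in electronic energy between the separate, relaxed molecules of the two sides at B3LYP/def2-SVP//B3LYP-D3(BJ)/def2-SVP in the gas phase that comes to -4.3 kcal/mol. The two remaining single points yield a reaction energy in electronic energy between the separate, relaxed molecules of the two sides at M06-2X/6-311+G(d,p)//B3LYP-D3(BJ)/def2-SVP in the gas phase that comes to -16.8 kcal/mol and, with the other basis set, a reaction energy in electronic energy between the separate, relaxed molecules of the two sides at M06-2X/6-31G(d)//B3LYP-D3(BJ)/def2-SVP in the gas phase that comes to -18.8 kcal/mol.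

The shifts of the barrier against the geometry's own level come next, in the same order. As for the dispersion term, at B3LYP-D3(BJ)/def2-SVP, in electronic energy, the D3(BJ) dispersion term lowers the barrier, counted from the separated molecules, by 8.5 kcal/mol. For the next level, in electronic energy in the gas phase, the change from B3LYP-D3(BJ)/def2-SVP to M06-2X/6-311+G(d,p)//B3LYP-D3(BJ)/def2-SVP raises the barrier, counted from the separated molecules, by 1.9 kcal/mol. Finally, in electronic energy in the gas phase, the change from B3LYP-D3(BJ)/def2-SVP to M06-2X/6-31G(d)//B3LYP-D3(BJ)/def2-SVP moves the barrier, counted from the separated molecules, by 0.7 kcal/mol, which counts as about the same.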